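Start at the reactant end of the path, where every bond still stands as drawn. The step, with its reacting atoms labelled, is `C[C@@:5]12[CH:11]=[CH:6][C@@H:1]([C:7](=O)[O:10]1)[CH:8]=[C:3]2C(F)(F)F>>C[c:5]1[cH:11][cH:6][cH:1][cH:8][c:3]1C(F)(F)F.O=[C:7]=[O:10]`.

As drawn, from left to right, this step is a retro-Diels-Alder loss of carbon dioxide from the bicyclic adduct of a 2-pyrone and an alkyne.

What is the reactant? It is a bicycle with two bridgehead carbons, C1 and C5, joined by three bridges of two atoms each. The first bridge runs through C6 and C11, which share a double bond. The second runs through C8 and C3, which also share a double bond. The third is the ester bridge: C7 is the carbonyl carbon, and O10 is the ring oxygen that links it to C5. Any two of the bridges, taken with the bridgeheads, make a six-membered ring, and the bicycle contains three such rings.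

What sits on or next to the reacting atoms? C5 bears a methyl group and has no hydrogen; its other neighbours are C11, C3 and O10. C1 bears one hydrogen, and its other neighbours are C6, C7 and C8. C3, directly bonded to C5, carries the trifluoromethyl group, so the two carbon substituents stand on neighbouring ring atoms. C6, C8 and C11 each bear one hydrogen. C7 carries the carbonyl oxygen.

Which bonds break? Two do, and both tie the ester bridge to a bridgehead: the carbon-carbon bond C1-C7 and the carbon-oxygen bond C5-O10. As drawn, no bond forms between atoms that were apart, and one molecule goes to two.

What becomes of the bridge that leaves? C7 and O10 stay joined and depart with the carbonyl oxygen as carbon dioxide. O10-C7 rises to a double bond.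

What becomes of the rest? The atoms C5, C11, C6, C1, C8 and C3 remain in a single six-membered ring, which is the benzene ring of the product. C1-C6, C1-C8, C11-C5 and C5-C3, drawn single in the bicycle, gain double-bond character. C6-C11 and C8-C3, drawn double in the bicycle, become bonds of that benzene ring. The methyl group stays on C5, the trifluoromethyl group stays on C3, and C1 keeps its hydrogen.

Where, between these two ends, does the saddle point lie?

Energies are electronic, at B3LYP-D3(BJ)/def2-SVP in the gas phase, counted from the minimum at the reactant end of the path; how far a bond has come means the share made of its change in Wiberg bond order between the path's two ends.

The barrier comes to 12.5 kcal/mol, the reaction energy to -52.2 kcal/mol.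

At the saddle point C1-C7 measures 1.74 Å (bond order 0.65) and C5-O10 measures 1.93 Å (bond order 0.44).

39%: so far, on the mean, the two breaking bonds have come at the saddle point; over 372 steps of the class, computed alike, the median is 39%, and the middle eight tenths run from 36% to 41%: this step lies inside that span.

Halved at the median of their reaction energies, -53.4 kcal/mol, these steps show a median of 39% at the saddle points of the more downhill half and of 39% in the other half: within a point of each other: in this class the two halves do not part; this step is of the less downhill half.

Three classes computed alike, in the order of their median reaction energies, each with that median and with the median of how far the bonds have come at its saddle points: this step's own class, 372 steps: -53.4 kcal/mol, 39%; 227 steps of the kind a 1,3-dipolar cycloaddition of an azimine to an alkene: -29.2 kcal/mol, 38%; 125 steps of the kind a retro-Diels-Alder loss of an alkene from a bicyclooctadiene to an arene: -4.9 kcal/mol, 51%.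

Of every 100 steps of this step's class 0 have the bond in C1-C7's place further along at the saddle point, 83 the one in C5-O10's place, and in 17 the two are level or no call can be made; in this step C5-O10 is the further along.

Eight of ten or more of the steps of this step's class keep within 3 points of its median; allow for as much on a next step of the class.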